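`Clc1ccc([C:3]#[N+:1][S-:7])cc1.C[C:9]#[C:5]C(F)F`

Notes to self on the fluorinated alkyne pair. Start with the drawing of `[S-:7][N+:1]#[C:3]c1ccc(Cl)cc1`: C3 carries the chlorophenyl ring and is bonded to N1, and N1 is bonded to S7, which has the negative formal charge. The reacting ends of this partner are C3 and S7. The other partner is an alkyne: C9 carries a methyl group and C5 carries a fluorinated one. Going to `C[c:9]1[c:3](-c2ccc(Cl)cc2)[n:1][s:7][c:5]1C(F)F`, the new bonds are C3-C9 and S7-C5.

The one change: `C[C:9]#[C:5]C(F)F` has the difluoromethyl group on C5, and `CC#CC(F)(F)F` has the trifluoromethyl group there. One hydrogen of that group is swapped for a fluorine. The group stands directly on an atom that gains a bond.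

The forecaster reasoned that fluorinated groups would pull on the alkyne and make it a better acceptor toward the sulfur end. It reasoned that the trifluoromethyl group should pull harder than the difluoromethyl group. The forecaster pictured the dipole as the donating partner, and it expected the stronger acceptor to give the lower barrier. The trifluoromethyl member should then have the lower barrier. The forecaster expected the gap to be small, since the added fluorine would sit one bond away from the reacting carbon.

The level is ωB97M-V/def2-TZVP//B3LYP-D3(BJ)/def2-SVP in the gas phase and the energies are given in electronic energy, unless something else is named; a barrier is counted from the complex of the two partners. On the direction of the effect, the blind forecast that the trifluoromethyl member would have the lower barrier holds: the barrier in electronic energy above the complex of the two partners at ωB97M-V/def2-TZVP//B3LYP-D3(BJ)/def2-SVP in the gas phase for the difluoromethyl member, 19.1 kcal/mol, is higher than that for the trifluoromethyl member, 16.1 kcal/mol. The blind forecast of 1.5 kcal/mol for the gap by which the trifluoromethyl member would lie below the other, both barriers taken in electronic energy above the complex of the two partners at ωB97M-V/def2-TZVP//B3LYP-D3(BJ)/def2-SVP in the gas phase, came out 1.5 kcal/mol too small, which counts as a hit. From one member to the other, the barrier in electronic energy above the complex of the two partners at ωB97M-V/def2-TZVP//B3LYP-D3(BJ)/def2-SVP in the gas phase of the difluoromethyl member lies 3.0 kcal/mol above that of the trifluoromethyl member.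

Now each transition state. The group stands on C5, and the bond to look at there is S7-C5, with C3-C9 at the other alkyne carbon. The difluoromethyl member shows 2.37 Å for C3-C9 and 2.63 Å for S7-C5 at the transition state of the difluoromethyl member. The trifluoromethyl member shows 2.40 Å for C3-C9 and 2.60 Å for S7-C5 at the transition state of the trifluoromethyl member.

Next, how far the bonds have come. Bond orders are Wiberg bond orders in the IAO basis, at B3LYP-D3(BJ)/def2-SVP. The two members are about the same in the S7-C5 distance, the share of its change in bond order that C3-C9 has made and the share of its change in bond order that S7-C5 has made, all at the transition state. Member by member, at the transition state of the difluoromethyl member, S7-C5 and C3-C9 are about equally far along. Likewise, at the transition state of the trifluoromethyl member, S7-C5 and C3-C9 are about equally far along. As for the place on the path, the transition state is early in both members.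

Where the step ends: the reaction energy in electronic energy between the minima at the two ends of the path at ωB97M-V/def2-TZVP//B3LYP-D3(BJ)/def2-SVP in the gas phase for the difluoromethyl member, -77.3 kcal/mol, is higher than that for the trifluoromethyl member, -80.9 kcal/mol.

Last, the barriers on the geometry side. The difluoromethyl member has a barrier of 18.5 kcal/mol in electronic energy above the complex of the two partners at B3LYP-D3(BJ)/def2-SVP in the gas phase for the difluoromethyl member. The trifluoromethyl member has a barrier of 15.9 kcal/mol in electronic energy above the complex of the two partners at B3LYP-D3(BJ)/def2-SVP in the gas phase for the trifluoromethyl member.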